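`C[C:1]#[C:2]C.c1coc([S:4][OH:3])c1>>C/[CH:1]=[C:2](\C)[S@@:4](c1ccco1)=[O:3]`

`C[C:1]#[C:2]C.Fc1c(F)c(F)c([S:4][OH:3])c(F)c1F>>C/[CH:1]=[C:2](\C)[S@:4](c1c(F)c(F)c(F)c(F)c1F)=[O:3]`

Taken from left to right as drawn, the one reaction is a syn addition of a sulfenic acid to an alkyne over five centres, giving the vinyl sulfoxide and so is the other.

Both reactions have the same alkyne on the left-hand side, with C1 and C2 as its triply bonded carbons, and beside it a sulfenic acid, in which the sulfur S4 bears the oxygen O3 and O3 bears the hydrogen H3. The right-hand side of each reaction is one molecule, the vinyl sulfoxide. Two bonds are new there: C1-H3, which puts the hydrogen on the alkyne carbon C1, and C2-S4, which joins the sulfur to the neighbouring carbon C2. One bond is gone: O3-H3. As drawn, C1-C2 is a triple bond on the left-hand side and a double bond on the right-hand side, and S4-O3 is a single bond on the left-hand side and a double bond on the right-hand side.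

The one group that is changed is the group on S4. The 2-furyl member carries a furan ring, bonded through the ring carbon next to the ring oxygen. The pentafluorophenyl member carries a benzene ring with a fluorine atom on each of the five ring carbons that are free of sulfur. On both sides of each reaction this group sits directly on S4, an atom whose bonds change. Its attached ring carbon stands one atom away from O3 on the left-hand side, and one atom away from both O3 and C2 on the right-hand side.

Only the kind of energy changes; level and medium stay B3LYP-D3(BJ)/def2-SVP and the gas phase; both reaction energies are defined alike: the difference between the separate, relaxed molecules of the two sides, with the left-hand side subtracted; the four numbers rest on the structures optimised at B3LYP-D3(BJ)/def2-SVP, on which the harmonic frequencies are computed at the same level; lower means further towards the negative; at 1.0 kcal/mol or less apart, two reaction energies are too close to call; each free energy is that of ideal gases at 1 atm and 298.15 K; a product that is one molecule has less free motion than the two reactants had, and only the free energy counts that loss of entropy.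

The 2-furyl member has a reaction energy of -17.4 kcal/mol in electronic energy, the pentafluorophenyl member one of -19.3 kcal/mol: a difference of 1.9 kcal/mol, and the pentafluorophenyl member lies lower.

In free energy, -2.5 kcal/mol is computed as the reaction energy of the 2-furyl member, -5.0 kcal/mol as that of the pentafluorophenyl member: the pentafluorophenyl member is lower in reaction energy by 2.5 kcal/mol.

The difference, the pentafluorophenyl member's reaction energy less the 2-furyl member's, is what a formal exchange would cost or give: the pentafluorophenyl member's reaction forwards together with the 2-furyl member's backwards.

Between electronic energy and free energy the shifts in reaction energy are +14.9 kcal/mol for the 2-furyl member, +14.3 kcal/mol for the pentafluorophenyl member; the difference between the two changes by 0.6 kcal/mol, from -1.9 kcal/mol to -2.5 kcal/mol.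

In this class, where 217 pairs of 172 reactions are counted, this change of the kind of energy shifts a reaction energy by 14.9 kcal/mol and the difference within a pair by 0.4 kcal/mol, median sizes; in eight pairs out of ten the difference changes by at most 0.8 kcal/mol; for the 144 pairs that can be ranked in electronic energy, the ranking in free energy is the same in 135, reversed in none and too close to call in 9; that count includes this pair.

If the pair is a new one of this class, the difference in electronic energy is kept as the estimate in free energy, with 0.8 kcal/mol either way covering eight cases out of ten; of the 144 ranked pairs the ranking survives in 135; the 0.4 kcal/mol of a difference compares with 14.9 kcal/mol for a reaction energy on its own: at least double; agreement between the two settings is counted; the accuracy of the harmonic treatment is a separate matter.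

For this pair the rule is off by 0.6 kcal/mol, a miss within the 0.8 kcal/mol that covers eight pairs in ten; and the pentafluorophenyl member keeps the lower reaction energy from electronic energy to free energy.

How often such an estimate holds was counted on some computed cases of the class; for further cases it may hold less often.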